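Bonds to account for in `COC(=O)[C:3]1=[C:5](Cl)[CH2:7][C:4](=[O:1])[CH2:6]1>>COC(=O)[C:3]([C:5](Cl)=[CH2:7])=[CH2:6].[C-:4]#[O+:1]`: C7-C4 and C6-C4 break, and no pair of atoms that was apart on the left is joined by a new bond on the right. The step drawn here, read from left to right, is a cheletropic loss of carbon monoxide from a cyclic ketone to a diene. The reactant is a five-membered all-carbon ring with a ketone in it. C4 is the carbonyl carbon, double-bonded to O1, and its two ring neighbours are the methylene carbons C7 and C6. C7 is attached to C5, C6 is attached to C3, and C5-C3 is the ring's carbon-carbon double bond. C5 carries the chlorine, and C3 carries the methyl ester group. One molecule on the left gives two on the right. The first product is an open-chain diene: C7-C5 rises to a double bond, C3-C6 rises to a double bond, and C5-C3 drops to a single bond. C7 and C6 are now the outer methylene ends of that diene. The second product is carbon monoxide, built from C4 and O1. C4-O1 rises to a triple bond, drawn with a formal negative charge on C4 and a formal positive charge on O1. The two levels differ in how the energy is computed, not in the structures: the geometries are those of B3LYP-D3(BJ)/def2-SVP; by reaction energy is meant the difference between the separate, relaxed molecules of the two sides; the energies are electronic, in the gas phase. At B3LYP-D3(BJ)/def2-SVP this step's reaction energy is 31.2 kcal/mol; at B3LYP-D3(BJ)/def2-TZVP it is 26.1 kcal/mol: the reaction energy shifts by -5.1 kcal/mol. Over 454 counted steps of this class, the median shift is -6.3 kcal/mol, with eight of ten between -6.9 kcal/mol and -5.6 kcal/mol; among those counted, this step lies over that span. Given a further step of the class, the reaction energy at B3LYP-D3(BJ)/def2-TZVP is estimated as the one at B3LYP-D3(BJ)/def2-SVP less 6.3 kcal/mol, usually to within 0.7 kcal/mol, as far as that span reaches from the median; the margin is on the shift between the two levels alone, not on how accurate either level is. Worked on this step, 31.2 kcal/mol less 6.3 kcal/mol makes 24.9 kcal/mol; the value computed at B3LYP-D3(BJ)/def2-TZVP is 26.1 kcal/mol, a gap of 1.2 kcal/mol, outside the margin.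

How often such an estimate holds was counted on some computed cases of the class; for further cases it may hold less often.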